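In `C[C:8](=[CH2:9])[CH-:3][N+:4](C1CCC1)=[CH2:6]>>C[C:8]1=[CH:3][N:4](C2CCC2)[CH2:6][CH2:9]1`, one bond has to be made, C6-C9, and none is drawn as broken. The step drawn here, read from left to right, is a 1,5-electrocyclisation of a C-vinyl azomethine ylide. The reactant is an open chain of five heavy atoms running C9, C8, C3, N4, C6, with a methylene group at each end: C9 is doubly bonded to C8, and C6 is doubly bonded to N4. C8 carries a methyl group. C3 carries one hydrogen and the formal negative charge. N4 carries a cyclobutyl group and the formal positive charge. The new bond joins the two methylene carbons, C6 and C9, which closes the chain. The drawn double bonds change places in the same step: N4-C6 drops to a single bond, C8-C9 drops to a single bond, and C3-C8 rises to a double bond. The product is neutral and holds a new five-membered ring. In that ring, N4 is a neutral nitrogen bonded to three carbons, and C6 and C9 are methylene groups linked to each other. Electronic energies in the gas phase, barriers from the reactant at its lowest located minimum; both levels on geometries from B3LYP-D3(BJ)/def2-SVP. -0.2 kcal/mol: by so much this step's barrier moves from B3LYP/def2-SVP, 10.3 kcal/mol, to B3LYP-D3(BJ)/def2-SVP, 10.1 kcal/mol. Over 102 steps of the class, computed alike, that change has a median of -0.5 kcal/mol; its middle eight tenths run from -1.0 kcal/mol to +0.1 kcal/mol: this step lies inside that span. A small median move, -0.5 kcal/mol: the allowance is what to mind; what carries over to a next step computed alike is the barrier at B3LYP/def2-SVP plus the class's median, with an allowance of 0.6 kcal/mol, as an estimate of the barrier at B3LYP-D3(BJ)/def2-SVP: it held in eight of ten or more of these steps. This step's own barriers, 10.3 kcal/mol at B3LYP/def2-SVP and 10.1 kcal/mol at B3LYP-D3(BJ)/def2-SVP, differ by 0.2 kcal/mol; the sum with the median, 9.8 kcal/mol, is 0.3 kcal/mol off, within the allowance; on this step the median added makes the miss larger, not smaller. This step is not among the 102 steps counted.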